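The structures as drawn set out the groups plainly: `[CH2:7]=[S+:5][O-:1].O=[N+]([O-])c1cccc([C:2]#[CH:3])c1>>O=[N+]([O-])c1cccc([C:2]2=[CH:3][O:1][S:5][CH2:7]2)c1`. On one reacting carbon, C2, stands an aryl ring with a nitro group meta to the alkyne, and the neighbouring C3 carries a hydrogen. Partner A is `[CH2:7]=[S+:5][O-:1]`, which bears O1, S5 and C7, and partner B is `[CH:3]#[C:2]c1cccc([N+](=O)[O-])c1`, which bears C2 and C3. In partner A, C7 is a methylene end double-bonded to S5, and S5 bears O1. The drawing puts a formal positive charge on S5 and a formal negative charge on O1.

The step drawn here, read from left to right, is a 1,3-dipolar cycloaddition of a sulfine (a thiocarbonyl oxide) to an alkyne.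

Two bonds form, C7-C2 and O1-C3. The ring of the product holds five atoms. The C2-C3 triple bond becomes a double bond, and C7-S5 drops to a single bond.

The forecaster reasoned that the nitro group would draw electron density from C2, and so mistook C2 for the more electrophilic alkyne carbon, which with an electron-poor aryl ring is the far carbon, C3. It reasoned, probably mistakenly, that C7 should be the nucleophilic terminus, which in a sulfine is normally the oxygen, and that O1 should be a poorer partner early in the approach. The forecaster concluded that C7 and C2 would be the best matched pair and that C7-C2 should be further along than O1-C3 at the transition state. The forecaster expected the lagging carbon-oxygen bond to be the longer of the two forming bonds. It reasoned that the step would not be strongly driven and that the meta nitro group would lower the barrier relative to an unactivated alkyne.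

How long are the forming bonds at the saddle point? The optimised structure there, with a single imaginary frequency of 491i cm-1, has lengths of 2.32 Å for C7-C2 and 2.01 Å for O1-C3 at the transition state. On the carbon-carbon distance, the forecast of 2.15 Å for C7-C2 was 0.17 Å too short. The forecast of 2.30 Å for O1-C3 was 0.29 Å too long. The closed ring has C7-C2 measuring 1.52 Å at the product end of the path and O1-C3 measuring 1.34 Å.

How far has each bond come? Bond orders are Wiberg bond orders in the IAO basis and charges are IAO charges, at B3LYP-D3(BJ)/def2-SVP. The forming bonds show C7-C2 with a bond order of 0.30 at the transition state and O1-C3 with a bond order of 0.37. The bonds already present in the partners show C7-S5 with a bond order of 1.43, C2-C3 with a bond order of 2.43 and S5-O1 with a bond order of 1.14. In terms of progress, C7-C2 has covered 29% of the way to its product bond order, and O1-C3 has covered 31% of the way to its product bond order. The blind forecast that C7-C2 would be further along than O1-C3 at the transition state does not hold: at the transition state, O1-C3 and C7-C2 are about equally far along. The calculation assigns a synchronicity of 0.97 at the transition state. This is an early transition state, and along the path the bonds change in one stage.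

Which partner gives electrons at this point? The saddle point carries a net charge of 0.01 e on partner A at the transition state and a net charge of -0.01 e on partner B at the transition state. On the orbital side, the gap from the HOMO of partner A to the LUMO of partner B at B3LYP-D3(BJ)/def2-SVP, 4.6 eV, is smaller than the gap from the HOMO of partner B to the LUMO of partner A at B3LYP-D3(BJ)/def2-SVP, 4.9 eV.

How high is the climb? Barriers are counted from the complex of the two partners; unless something else is named they are given in electronic energy, in the gas phase, at ωB97M-V/def2-TZVP//B3LYP-D3(BJ)/def2-SVP. The calculation gives a 27.6 kcal/mol barrier in electronic energy above the complex of the two partners at ωB97M-V/def2-TZVP//B3LYP-D3(BJ)/def2-SVP in the gas phase. The blind forecast of 18.0 kcal/mol for the barrier in electronic energy above the complex of the two partners at ωB97M-V/def2-TZVP//B3LYP-D3(BJ)/def2-SVP in the gas phase was 9.6 kcal/mol too low. Beyond the saddle point, the step ends with a reaction energy of -48.0 kcal/mol in electronic energy between the minima at the two ends of the path at ωB97M-V/def2-TZVP//B3LYP-D3(BJ)/def2-SVP in the gas phase. At this level, the step is more strongly driven than the forecaster expected.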